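In the reaction as drawn, `COC(=O)Oc1cc[c:8]([O:1]/[C:4](C)=[N:6]/C)cc1>>COC(=O)Oc1cc[c:8]([N:6](C)[C:4](C)=[O:1])cc1`, a methyl group sits on C4, a second methyl group sits on N6, and an aryl ring sits on O1 through its ring carbon C8. The step drawn here, read from left to right, is a Chapman rearrangement. The reactant `C/[N:6]=[C:4](\C)[O:1][c:8]1ccc(OC(=O)OC)cc1` is an aryl imidate: O1 links C8 to C4, and C4 is doubly bonded to N6. The aromatic ring has six carbons, and four of them carry hydrogen. The ring position opposite C8 bears an oxygen atom, and this oxygen carries a methyl carbonate group, whose carbonyl carbon also bears a methoxy group. That group stands unchanged on both sides of the arrow, and it holds none of the labelled atoms. In the reactant, the chain C8, O1, C4, N6 places N6 three bonds from C8. Four bonds change, all of them within this chain. C8-N6 forms and C8-O1 breaks, so the aryl ring passes from oxygen to nitrogen. C4 remains bonded to both O1 and N6, and its methyl group remains in place; the orders of its two bonds to these atoms are what differ. O1-C4 rises to a double bond, and C4-N6 drops to a single bond. The methyl group on N6 also stays where it is. The product `COC(=O)Oc1cc[c:8]([N:6](C)[C:4](C)=[O:1])cc1` is a tertiary amide, new in its C8-N6 bond and in the carbonyl group at C4. Counted from the reactant at its lowest located minimum: electronic energies, gas phase, geometries from B3LYP-D3(BJ)/def2-SVP throughout. -0.4 kcal/mol: by so much this step's barrier moves from B3LYP-D3(BJ)/def2-SVP, 40.8 kcal/mol, to B3LYP-D3(BJ)/def2-TZVP, 40.4 kcal/mol. For that change the class's median is -0.5 kcal/mol over 102 steps computed alike; eight of ten lie between -1.8 kcal/mol and +0.1 kcal/mol; this step lies inside that span. Between B3LYP-D3(BJ)/def2-SVP and B3LYP-D3(BJ)/def2-TZVP the class's median move is small, -0.5 kcal/mol: on a next step of this class computed alike it is the allowance that counts: 1.3 kcal/mol around the barrier at B3LYP-D3(BJ)/def2-SVP with the median added, as in eight of ten or more of these steps. This step's own sum, 40.3 kcal/mol, misses its barrier at B3LYP-D3(BJ)/def2-TZVP by 0.1 kcal/mol: within the allowance.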